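A forecaster looking at this step could see the drawn structures, the bonds that change, the level and the medium; it could see no number from the calculation. The step as drawn is `C[CH2:7][OH:9].FC(F)[C:5](c1ccco1)=[O:4]>>C[CH:7]=[O:9].FC(F)[C@H:5](c1ccco1)[OH:4]`. As drawn, from left to right, this step is an uncatalysed transfer of two hydrogens from an alcohol to a carbonyl group. Partner A is `C[CH2:7][OH:9]`, which bears H7, C7, H9 and O9, and partner B is `[O:4]=[C:5](c1ccco1)C(F)F`, which bears O4 and C5.

The structures can be read directly. C7 carries a methyl group, H7 and O9, and O9 carries H9. C5 is joined to O4 by a double bond, and it also carries a furyl ring and a difluoromethyl group. As drawn, H7-C5 and H9-O4 form, while H7-C7 and O9-H9 break. C7-O9 rises to a double bond, and C5-O4 drops to a single bond.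

The forecaster reasoned that the difluoromethyl group would pull electron density from C5 and make it a better hydride acceptor. It expected the furyl ring to oppose this somewhat as a weak donor. The forecaster judged that partner B would be activated on balance. The hydride half of the transfer should be the demanding part, as only a methyl group would support positive character at C7. The forecaster reasoned that a transfer with no metal or acid to polarise the carbonyl group would be demanding. A further penalty in free energy should come from the translational and rotational freedom lost when two molecules come together. The forecaster inferred a figure for the barrier above the separated molecules from these considerations.

The forecaster pictured the proton transfer between the two oxygens as an easy motion that should sit close to midway at the saddle point. It expected H9-O4 to be slightly shorter than O9-H9, since O4 should become basic as the hydride arrived. The forecaster guessed a length for each of these two bonds. It expected both hydrogen motions to be partly advanced at the saddle point, and it reasoned that the transition state would be central.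

Turning to the calculation, here the level is ωB97X-D/def2-SVP//B3LYP-D3(BJ)/def2-SVP in the gas phase, energies are told in free energy (low modes after Grimme, 1 M) and a barrier is measured from the separated molecules, save where something else is named. The balance of the whole step comes to a reaction energy of -2.0 kcal/mol at ωB97X-D/def2-SVP//B3LYP-D3(BJ)/def2-SVP in the gas phase, in free energy (low modes after Grimme, 1 M), between the separate, relaxed molecules of the two sides. The path has a single stage. For the electronic barrier, the 47.7 kcal/mol of electronic energy to distort partner A, the 15.8 kcal/mol of electronic energy to distort partner B and the electronic interaction energy of -43.6 kcal/mol between them add up to the barrier of 19.9 kcal/mol in electronic energy above the separated molecules at B3LYP-D3(BJ)/def2-SVP in the gas phase. Which partner pays the larger share? The electronic distortion energy of partner A at B3LYP-D3(BJ)/def2-SVP in the gas phase, 47.7 kcal/mol, is larger than that of partner B, 15.8 kcal/mol. The calculation gives a barrier of 30.7 kcal/mol at ωB97X-D/def2-SVP//B3LYP-D3(BJ)/def2-SVP in the gas phase, in free energy (low modes after Grimme, 1 M), above the separated molecules. The blind forecast of 49.0 kcal/mol for the barrier in free energy (low modes after Grimme, 1 M) above the separated molecules at ωB97X-D/def2-SVP//B3LYP-D3(BJ)/def2-SVP in the gas phase proved 18.3 kcal/mol too high.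

The geometry of the saddle point comes next, beginning with the hydroxyl hydrogen. It starts on O9 with an O9-H9 distance of 0.97 Å at the reactant end of the path, and the saddle point has an O9-H9 distance of 1.19 Å at the transition state. The forecast of 1.27 Å for O9-H9 proved 0.08 Å too long, which counts as a hit. The same hydrogen finishes on O4 with an H9-O4 distance of 0.98 Å at the product end of the path, and the saddle point has an H9-O4 distance of 1.19 Å at the transition state. The forecast of 1.15 Å for H9-O4 proved 0.04 Å too short, which counts as a hit.

The other hydrogen moves between two carbons. It starts on C7 with an H7-C7 distance of 1.11 Å at the reactant end of the path, and the saddle point has an H7-C7 distance of 1.35 Å at the transition state. Beside it stands an H7-C5 distance of 1.34 Å, and the path ends with an H7-C5 distance of 1.10 Å at the product end of the path.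

What remains is the electronic side of the saddle point, and bond orders are Wiberg bond orders in the IAO basis and charges are IAO charges, at B3LYP-D3(BJ)/def2-SVP. Charge passes between the molecules: partner A has given up 0.25 e of charge at the transition state, and partner B has taken up 0.25 e of charge at the transition state. The two carbon-oxygen bonds stand at C7-O9 with a bond order of 1.31 at the transition state and C5-O4 with a bond order of 1.27. For the two bonds drawn as breaking, the bond order of H7-C7 at the transition state, 0.45, and that of O9-H9, 0.44, are about the same. For the two drawn as forming, the bond order of H7-C5 at the transition state, 0.45, and that of H9-O4, 0.43, are about the same. The four forming and breaking bonds have made 51% of their change in bond order on average at the transition state. H7-C5, H9-O4, H7-C7 and O9-H9 are about equally far along at the transition state. The blind forecast that the transition state would be central holds: the saddle point is central.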